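`COc1ccc([C:2]2=[CH:5][C:6](=O)[C@H:4]2C#N)cc1`

Let us see what sits where before anything moves: a para-methoxyphenyl group on C2, a cyano group on C4, a carbonyl oxygen on C6 and a hydrogen on C5, drawn as `COc1ccc([C:2]2=[CH:5][C:6](=O)[C@H:4]2C#N)cc1>>COc1ccc(/[C:2]([CH:5]=[C:6]=O)=[CH:4]/C#N)cc1`. The reactant holds a four-membered ring. Reading across the arrow, the C6-C4 bond breaks, C6-C5 rises to a double bond, C2-C4 rises to a double bond and C5-C2 drops to a single bond. As drawn, from left to right, this step is an electrocyclic ring opening of a cyclobutenone to a vinylketene.

What would a forecaster make of this drawing? The forecaster reasoned that the cyano group would stabilise partial negative character at C4 in the transition state. The methoxyaryl group should support partial positive character at C2. Both effects were expected to bring the barrier below that of a bare cyclobutenone opening. Conjugation of the aryl ring with the cyano group across C2-C4 should stabilise the open form. The forecaster concluded that opening the ring and extending the conjugation would outweigh what it mistook for the loss of the carbonyl (the C=O bond in fact remains in the ketene), so that the reaction would run downhill.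

Before we write an energy on the board, let us agree that energies are given in electronic energy at ωB97M-V/def2-TZVP//B3LYP-D3(BJ)/def2-SVP in the gas phase, unless something else is named, and a barrier is counted from the minimum at the reactant end of the path. How high is the saddle point? The calculation gives a 23.8 kcal/mol barrier in electronic energy above the minimum at the reactant end of the path at ωB97M-V/def2-TZVP//B3LYP-D3(BJ)/def2-SVP in the gas phase. On the height of that climb, the blind forecast of 27.0 kcal/mol for the barrier in electronic energy above the minimum at the reactant end of the path at ωB97M-V/def2-TZVP//B3LYP-D3(BJ)/def2-SVP in the gas phase lies 3.2 kcal/mol over the calculated value.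

Now we take the same saddle point through the other kinds of energy. With zero-point energy added, the board carries a 22.3 kcal/mol barrier in electronic energy with zero-point energy above the minimum at the reactant end of the path at ωB97M-V/def2-TZVP//B3LYP-D3(BJ)/def2-SVP in the gas phase. Enthalpy is next, and we note a 22.3 kcal/mol barrier in enthalpy above the minimum at the reactant end of the path at ωB97M-V/def2-TZVP//B3LYP-D3(BJ)/def2-SVP in the gas phase. The free energy of activation is the Gibbs energy of the saddle point minus that of the reactant minimum. For this quantity we write a 22.4 kcal/mol barrier in free energy (harmonic, 1 atm) above the minimum at the reactant end of the path at ωB97M-V/def2-TZVP//B3LYP-D3(BJ)/def2-SVP in the gas phase, and beside it a 22.4 kcal/mol barrier in free energy (harmonic, 1 M) above the minimum at the reactant end of the path at ωB97M-V/def2-TZVP//B3LYP-D3(BJ)/def2-SVP in the gas phase. Then come a 22.3 kcal/mol barrier in free energy (low modes after Grimme, 1 atm) above the minimum at the reactant end of the path at ωB97M-V/def2-TZVP//B3LYP-D3(BJ)/def2-SVP in the gas phase and a 22.3 kcal/mol barrier in free energy (low modes after Grimme, 1 M) above the minimum at the reactant end of the path at ωB97M-V/def2-TZVP//B3LYP-D3(BJ)/def2-SVP in the gas phase.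

Let us turn to the functionals: keeping the structures of the saddle point and of the minima on both sides as B3LYP-D3(BJ)/def2-SVP gave them, the barrier in electronic energy above the minimum at the reactant end of the path in the gas phase is 21.0 kcal/mol at B3LYP-D3(BJ)/def2-SVP, 23.2 kcal/mol at M06-2X/def2-TZVP, 24.6 kcal/mol at ωB97X-D/def2-TZVP and 23.8 kcal/mol at ωB97M-V/def2-TZVP. We can also write two of these as shifts. Set against B3LYP-D3(BJ)/def2-SVP, M06-2X/def2-TZVP//B3LYP-D3(BJ)/def2-SVP raises the barrier, counted from the minimum at the reactant end of the path, by 2.2 kcal/mol, both in electronic energy in the gas phase. Set against B3LYP-D3(BJ)/def2-SVP, ωB97X-D/def2-TZVP//B3LYP-D3(BJ)/def2-SVP raises the barrier, counted from the minimum at the reactant end of the path, by 3.6 kcal/mol, both in electronic energy in the gas phase.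

Where does the step lead? We arrive at `COc1ccc(/C(C=C=O)=C/C#N)cc1`, with a reaction energy in electronic energy between the minima at the two ends of the path at B3LYP-D3(BJ)/def2-SVP in the gas phase that comes to -3.7 kcal/mol. The last line on the board is a reaction energy in electronic energy between the minima at the two ends of the path at ωB97M-V/def2-TZVP//B3LYP-D3(BJ)/def2-SVP in the gas phase that comes to -1.8 kcal/mol. The blind forecast of -6.0 kcal/mol for the reaction energy in electronic energy between the minima at the two ends of the path at ωB97M-V/def2-TZVP//B3LYP-D3(BJ)/def2-SVP in the gas phase lies 4.2 kcal/mol under the calculated value.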